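The question is how high the barrier of the step `C[C@@H:7]1[C:5](=O)[O:2][CH2:1][CH:9]=[C:3]1c1ccccc1>>C/[CH:7]=[C:3](/c1ccccc1)[CH:9]=[CH2:1].O=[C:5]=[O:2]` lies, and which of its several numbers the word barrier stands for.

C7-C5 breaks and C1-O2 breaks. C7-C3 rises to a double bond, C9-C1 rises to a double bond, O2-C5 rises to a double bond, and C3-C9 drops to a single bond. The methyl group stays on C7 and the phenyl group stays on C3. Atom C5 keeps its carbonyl oxygen and departs with O2 as carbon dioxide, while the carbons C7, C3, C9 and C1 remain as the chain of the diene. The step drawn here, read from left to right, is a retro-hetero-Diels-Alder loss of carbon dioxide from a 3,6-dihydro-2-pyranone to a diene.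

Three things are open. How high does the saddle point stand above the reactant? How does that height change from one kind of energy to the next? From which starting point is it counted?

Barriers are counted from the reactant at its lowest located minimum; unless something else is named they are given in electronic energy, in the gas phase, at ωB97M-V/def2-TZVP//B3LYP-D3(BJ)/def2-SVP. On that footing the calculation finds a 47.3 kcal/mol barrier in electronic energy above the reactant at its lowest located minimum at ωB97M-V/def2-TZVP//B3LYP-D3(BJ)/def2-SVP in the gas phase.

The bare electronic energy opens a series, and each member of the series answers the same question about this one saddle point. The zero-point term enters next, with a 44.9 kcal/mol barrier in electronic energy with zero-point energy above the reactant at its lowest located minimum at ωB97M-V/def2-TZVP//B3LYP-D3(BJ)/def2-SVP in the gas phase as the result. Expressed as a shift, going from electronic energy to electronic energy with zero-point energy at B3LYP-D3(BJ)/def2-SVP in the gas phase lowers the barrier, counted from the reactant at its lowest located minimum, by 2.4 kcal/mol. The thermal terms of the enthalpy come next, and the step then has a 45.1 kcal/mol barrier in enthalpy above the reactant at its lowest located minimum at ωB97M-V/def2-TZVP//B3LYP-D3(BJ)/def2-SVP in the gas phase. As a shift, going from electronic energy to enthalpy at B3LYP-D3(BJ)/def2-SVP in the gas phase lowers the barrier, counted from the reactant at its lowest located minimum, by 2.3 kcal/mol.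

The free energy of activation is the gap in Gibbs free energy between the saddle point and the reactant, the quantity that enters the rate constant of the step. For this saddle point the calculation gives a 45.6 kcal/mol barrier in free energy (harmonic, 1 atm) above the reactant at its lowest located minimum at ωB97M-V/def2-TZVP//B3LYP-D3(BJ)/def2-SVP in the gas phase. Seen as a shift, going from electronic energy to free energy (harmonic, 1 atm) at B3LYP-D3(BJ)/def2-SVP in the gas phase lowers the barrier, counted from the reactant at its lowest located minimum, by 1.7 kcal/mol. The low modes can be treated in a second way, and the step then has a 45.1 kcal/mol barrier in free energy (low modes after Grimme, 1 atm) above the reactant at its lowest located minimum at ωB97M-V/def2-TZVP//B3LYP-D3(BJ)/def2-SVP in the gas phase. The matching shift is this: going from electronic energy to free energy (low modes after Grimme, 1 atm) at B3LYP-D3(BJ)/def2-SVP in the gas phase lowers the barrier, counted from the reactant at its lowest located minimum, by 2.2 kcal/mol.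

The standard state is the remaining item of the series. The harmonic treatment comes to a 45.6 kcal/mol barrier in free energy (harmonic, 1 M) above the reactant at its lowest located minimum at ωB97M-V/def2-TZVP//B3LYP-D3(BJ)/def2-SVP in the gas phase. The treatment of low modes comes to a 45.1 kcal/mol barrier in free energy (low modes after Grimme, 1 M) above the reactant at its lowest located minimum at ωB97M-V/def2-TZVP//B3LYP-D3(BJ)/def2-SVP in the gas phase.

The reactant here is one molecule, so the count involves neither separated partners nor a complex. What other starting point is there? The step also has a 47.4 kcal/mol barrier in electronic energy above the minimum at the reactant end of the path at ωB97M-V/def2-TZVP//B3LYP-D3(BJ)/def2-SVP in the gas phase.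

Where does the step lead? The reactant gives the diene `C=C/C(=C\C)c1ccccc1` and carbon dioxide `O=C=O`. The step has a reaction energy in electronic energy between the minima at the two ends of the path at B3LYP-D3(BJ)/def2-SVP in the gas phase that comes to -0.9 kcal/mol. The step ends with a reaction energy in electronic energy between the minima at the two ends of the path at ωB97M-V/def2-TZVP//B3LYP-D3(BJ)/def2-SVP in the gas phase that comes to -0.4 kcal/mol.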